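Both reactions start from the same molecule, `COc1ccoc1`, and in both this furan takes up an aldehyde across its ring. For the 3-fluorophenyl member the change as drawn is `CO[c:9]1[cH:7][cH:3]o[cH:1]1.Fc1cccc([CH:6]=[O:4])c1>>CO[C:9]1=[CH:7][C@H:3]2O[C@@H:1]1[O:4][C@@H:6]2c1cccc(F)c1`. In each case two bonds form: C3-C6 joins a ring carbon of the furan to the aldehyde carbon, and C1-O4 joins the ring carbon on the other side of the ring oxygen to the aldehyde oxygen. C6-O4, C1-C9 and C3-C7 drop to single bonds and C7-C9 rises to a double bond, as the product of the 3-fluorophenyl member, `COC1=C[C@H]2O[C@@H]1O[C@@H]2c1cccc(F)c1`, shows.

Only the group on C6 differs. One partner is `[O:4]=[CH:6]c1cccc(F)c1`, with the 3-fluorophenyl group, and the other is `[O:4]=[CH:6]C(F)F`, with the difluoromethyl group. The group sits directly on an atom that gains a bond, and next to O4, the other aldehyde atom that gains one.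

Three questions are open. How high is the barrier in each member? Where does each step end? What differs at the transition state, bond by bond?

What follows is electronic energy at ωB97M-V/def2-TZVP on geometries from B3LYP-D3(BJ)/def2-SVP in the gas phase, with each barrier counted from the separated molecules, wherever nothing else is named. Going from the difluoromethyl member to the 3-fluorophenyl member raises the barrier in electronic energy above the separated molecules at ωB97M-V/def2-TZVP//B3LYP-D3(BJ)/def2-SVP in the gas phase by 7.6 kcal/mol, from 17.3 kcal/mol to 24.9 kcal/mol. Each step ends at its own product, and for these two ends the reaction energy in electronic energy between the separate, relaxed molecules of the two sides at ωB97M-V/def2-TZVP//B3LYP-D3(BJ)/def2-SVP in the gas phase for the 3-fluorophenyl member, -1.8 kcal/mol, is higher than that for the difluoromethyl member, -11.2 kcal/mol.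

Now the transition states. By bond order is meant the Wiberg bond order in the IAO basis, by charge the IAO charge, at B3LYP-D3(BJ)/def2-SVP. In each member the reacting atoms form a ring of six atoms, and the optimised structure is exo. For the position on the path, the transition state is central in both members. At the reacting atoms, the two members are about the same in the charge on C3, the charge on C1, the charge on C6 and the charge on O4, all at the transition state.

The group stands on C6. The bond to ask about next is the one this atom gains, C3-C6: how long is it in each member? The difluoromethyl member shows C3-C6 at 1.86 Å at the transition state of the difluoromethyl member, and the 3-fluorophenyl member shows C3-C6 at 1.89 Å at the transition state of the 3-fluorophenyl member. Then comes the other end of the carbonyl, where O4 meets C1. How long is C1-O4 in each member? C1-O4 at the transition state of the difluoromethyl member, 2.07 Å, is longer than that bond at the transition state of the 3-fluorophenyl member, 1.96 Å. How do the two new bonds stand to each other? For one member the calculation settles it: C3-C6 is further along than C1-O4 at the transition state of the difluoromethyl member.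

Does the C1-O4 distance at the transition state go along with the barrier here?

In this pair the lower barrier in electronic energy above the separated molecules at ωB97M-V/def2-TZVP//B3LYP-D3(BJ)/def2-SVP in the gas phase goes with the longer C1-O4 distance at the transition state.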